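The bond to be made in `Brc1ccc(/[CH:7]=[CH:2]/[CH:6]=[CH:4]\[CH:5]=[CH2:9])cc1>>Brc1ccc([C@H:7]2[CH2:9][CH:5]=[CH:4][CH:6]=[CH:2]2)cc1` is C9-C7, and the five bonds whose order changes are C5-C4, C6-C2, C9-C5, C4-C6 and C2-C7. As drawn, from left to right, this step is a 6 pi electrocyclic ring closure.

The reactant `[CH2:9]=[CH:5]/[CH:4]=[CH:6]\[CH:2]=[CH:7]\c1ccc(Br)cc1` is an open chain of six carbons, a hexatriene carrying a benzene ring at one end. Its double bonds are drawn at C2-C7, C4-C6 and C9-C5, and the single bonds of the chain at C6-C2 and C5-C4. At C4-C6 the chain carbons C2 and C5 are drawn cis; at C2-C7 the benzene ring and C6 are drawn trans. C9 is a methylene carbon with two hydrogens, bonded to C5 within the chain. C7 bears one hydrogen and the benzene ring. That ring carries a bromine atom opposite the point of attachment, and none of its bonds changes. The inner carbons C2, C6, C4 and C5 each bear one hydrogen.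

C9-C7 forms. C2-C7 drops to a single bond, C9-C5 drops to a single bond, and C4-C6 drops to a single bond. C5-C4 rises to a double bond, and C6-C2 rises to a double bond. What is new in `Brc1ccc([C@@H:7]2[CH:2]=[CH:6][CH:4]=[CH:5][CH2:9]2)cc1` is a six-membered carbocycle with the bromine-carrying benzene ring on C7. C7 now bears four different groups: hydrogen, that benzene ring, C9 and C2. It is a stereocentre, drawn in one configuration.

Geometries from B3LYP-D3(BJ)/def2-SVP; on them electronic energies in the gas phase, barriers from the reactant at its lowest located minimum. +1.1 kcal/mol: by so much this step's barrier moves from B3LYP-D3(BJ)/def2-SVP, 28.1 kcal/mol, to ωB97M-V/def2-TZVP, 29.2 kcal/mol. The 171 steps of its class computed alike show +1.8 kcal/mol in the median for that change, eight of ten between +1.0 kcal/mol and +3.1 kcal/mol: this step lies inside that span. Add the class's median to a barrier at B3LYP-D3(BJ)/def2-SVP: in eight of ten or more of these steps the sum lay within 1.3 kcal/mol of the barrier at ωB97M-V/def2-TZVP; on a next step of the class allow for as much. This step's own sum, 29.9 kcal/mol, misses its barrier at ωB97M-V/def2-TZVP by 0.7 kcal/mol: within the allowance; with nothing added the two barriers lie 1.1 kcal/mol apart; this step is one of the 171 steps counted.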